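`COC(=O)[CH:6]=[N+:9]=[N-:3].C[C:8](C(=O)C(F)(F)F)=[CH2:7]`

Five atoms form the ring in which the bonds change: C6, N9, N3, C7 and C8. A sceptic starts from the drawing and from nothing else: `COC(=O)[CH:6]=[N+:9]=[N-:3].C[C:8](C(=O)C(F)(F)F)=[CH2:7]>>COC(=O)[C@H:6]1[N:9]=[N:3][CH2:7][C@:8]1(C)C(=O)C(F)(F)F`. The step drawn here, read from left to right, is a 1,3-dipolar cycloaddition of a diazo compound to an alkene.

Which atoms carry what? C6 bears a hydrogen and the ester group, and it is tied to N9, which is tied to the terminal N3. In the other molecule, C7 is a bare methylene end, doubly bonded to C8, and C8 carries a methyl group and a carbonyl group with the trifluoromethyl group on it. What must happen to these atoms? C6-C8 forms and N3-C7 forms. The product as drawn holds a ring of five atoms. C6-N9 drops to a single bond, and C8-C7 drops to a single bond. C6 keeps its hydrogen and its ester group on both sides of the arrow, and C8 keeps its methyl and carbonyl groups. Those are the drawn facts; the rest has to come from the calculation.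

Two conventions come in here. What follows is electronic energy at B3LYP-D3(BJ)/def2-SVP in the gas phase, with each barrier counted from the complex of the two partners, wherever nothing else is named. The bond orders are of Wiberg's kind, in the IAO basis.

Where on the path does the transition state stand? 49% of the stretch of the path in which the bonds change lies before the transition state. What do C6-C8 and N3-C7 measure at that spot, and what bond orders do they carry? 49% of the way along the stretch of the path in which the bonds change, the electronic energy at B3LYP-D3(BJ)/def2-SVP in the gas phase lies 19.4 kcal/mol above the complex of the two partners; C6-C8 measures 2.31 Å (bond order 0.31), N3-C7 measures 1.99 Å (0.48).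

How high is that saddle point? The calculation finds a barrier of 19.4 kcal/mol in electronic energy above the complex of the two partners at B3LYP-D3(BJ)/def2-SVP in the gas phase. Beside it stands a barrier of 22.8 kcal/mol in electronic energy above the complex of the two partners at ωB97M-V/def2-TZVP//B3LYP-D3(BJ)/def2-SVP in the gas phase.

How much of the change in the two new bonds is done there? The two forming bonds have made 41% of their change in bond order at the transition state, on average: by that measure (under 40% early, over 60% late) it is central; where it lies on the way, in per cent of the stretch, is another measure. Along the path the bonds change in one stage.

Look now at C6 and C8, and at N3 and C7: what do those pairs show further along? 77% of the way along the stretch of the path in which the bonds change, the electronic energy at B3LYP-D3(BJ)/def2-SVP in the gas phase lies 8.3 kcal/mol above the complex of the two partners; C6-C8 measures 2.02 Å (bond order 0.63), N3-C7 measures 1.65 Å (0.85). The path goes on beyond the point at 77% of that stretch: the energy there is still 21.2 kcal/mol above the minimum at the product end of the path. The step as drawn comes with a reaction energy of -12.9 kcal/mol in electronic energy between the minima at the two ends of the path at B3LYP-D3(BJ)/def2-SVP in the gas phase.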